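`c1csc([C:9]#[N+:4][O-:2])c1.C[C:5](C(F)F)=[CH2:6]`

Five atoms make the ring in which the bonds change: C9, N4, O2, C6 and C5. I write the step down so that I can read it: `c1csc([C:9]#[N+:4][O-:2])c1.C[C:5](C(F)F)=[CH2:6]>>C[C@:5]1(C(F)F)[C:9](c2cccs2)=[N:4][O:2][CH2:6]1`. The step drawn here, read from left to right, is a 1,3-dipolar cycloaddition of a nitrile oxide to an alkene.

I start with the left partner. C9 carries the thiophene ring and is joined by a triple bond to N4. N4 carries a formal plus charge. It is joined to O2, which carries a formal minus charge. So the chain C9, N4, O2 brings three atoms to the ring.

Now the right partner. C5 carries a methyl group and a difluoromethyl group. C5 is joined by a double bond to C6, a methylene end. That pair brings the other two atoms.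

Now the right-hand side of the drawing. C9-C5 forms. O2-C6 forms. Neither bond exists on the left. C5-C6 drops to a single bond. C9-N4 is drawn double in the product, and the formal charges are gone. C5 now has four carbon neighbours: the methyl carbon, the difluoromethyl carbon, C6 and C9. The product holds a five-membered ring. That much I can read off the structures, and I commit to it.

I fix my terms for the numbers. Here the level is B3LYP-D3(BJ)/def2-SVP in the gas phase, energies are told in electronic energy and a barrier is measured from the complex of the two partners, save where something else is named. By bond order is meant the Wiberg bond order in the IAO basis, by charge the IAO charge. The path runs in one stage.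

So where does the transition state lie? 38% of the stretch of the path in which the bonds change lies before the transition state. I take that point and look at C9 with C5, and O2 with C6. 38% into the stretch of the path in which the bonds change, the electronic energy at B3LYP-D3(BJ)/def2-SVP in the gas phase stands at 19.7 kcal/mol above the complex of the two partners; C9-C5 is 2.27 Å long (bond order 0.27), O2-C6 is 2.17 Å long (0.28).

How high is the barrier, then? The calculation finds a 19.7 kcal/mol barrier in electronic energy above the complex of the two partners at B3LYP-D3(BJ)/def2-SVP in the gas phase. Beside it stands a 21.4 kcal/mol barrier in electronic energy above the complex of the two partners at ωB97M-V/def2-TZVP//B3LYP-D3(BJ)/def2-SVP in the gas phase.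

How far have the two forming bonds come at the transition state? At the transition state the two forming bonds stand, on average, at 29% of their change in bond order; under 40% counts as early and over 60% as late, so it is early; the per cent of the stretch measures something else, the place on the way.

I stay with C9-C5 and O2-C6 and go on along the path. 76% into the stretch of the path in which the bonds change, the electronic energy at B3LYP-D3(BJ)/def2-SVP in the gas phase stands at 1.8 kcal/mol above the complex of the two partners; C9-C5 is 1.85 Å long (bond order 0.75), O2-C6 is 1.79 Å long (0.72). The path goes on beyond the point at 76% of that stretch: the energy there is still 34.6 kcal/mol above the minimum at the product end of the path. The step as a whole has a reaction energy of -32.8 kcal/mol in electronic energy between the minima at the two ends of the path at B3LYP-D3(BJ)/def2-SVP in the gas phase. This step's reaction energy is better taken from ωB97M-V/def2-TZVP, which on the same geometries gives -41.7 kcal/mol.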